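`[H]/[N:1]=[CH:7]\N.[H]/N=C\[NH:3][NH2:5]`

Two new bonds have to be made, C7-H3 and N1-H5, and two have to be broken, H3-N3 and H5-N5. Read as a drawing, `[H]/N=C\[NH:3][NH2:5]` hands over two hydrogens, H3 from N3 and H5 from N5, and `[H]/[N:1]=[CH:7]\N` takes them up, the former H3 on C7 and the former H5 on N1. N3-N5 rises to a double bond, which turns `[H]/N=C\[NH:3][NH2:5]` into `[H]/N=C\[N:3]=[N:5]\[H]`. C7-N1 drops to a single bond, which turns `[H]/[N:1]=[CH:7]\N` into `N[CH2:7][NH2:1]`. At the saddle point of this step the reacting atoms form a ring of six atoms: N3, N5, H5, N1, C7 and H3.

That saddle point and the minima on both sides were optimised at B3LYP-D3(BJ)/def2-SVP in the gas phase. Every other level here is a single point on those structures. For anyone who plans a reaction around a computed barrier, the questions are plain. How high is the climb for this exchange of hydrogens? What does the same saddle point give at other levels? How far apart do those numbers stand?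

Unless something else is named, an energy here is an electronic energy at B3LYP-D3(BJ)/def2-SVP in the gas phase, and a barrier is counted from the separated molecules. On that footing the calculation puts the step at a barrier of 39.3 kcal/mol in electronic energy above the separated molecules at B3LYP-D3(BJ)/def2-SVP in the gas phase. Next comes the level that leaves out the dispersion term, with a barrier of 44.5 kcal/mol in electronic energy above the separated molecules at B3LYP/def2-SVP//B3LYP-D3(BJ)/def2-SVP in the gas phase. The next level has another functional and another basis set, and there the calculation finds a barrier of 50.4 kcal/mol in electronic energy above the separated molecules at M06-2X/def2-TZVP//B3LYP-D3(BJ)/def2-SVP in the gas phase. The last level of the set, a third functional on that same basis set, comes out with a barrier of 51.1 kcal/mol in electronic energy above the separated molecules at ωB97M-V/def2-TZVP//B3LYP-D3(BJ)/def2-SVP in the gas phase.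

Now the other end of the step, the two product molecules set against the two starting molecules. The level of the geometry has a reaction energy of 20.5 kcal/mol in electronic energy between the separate, relaxed molecules of the two sides at B3LYP-D3(BJ)/def2-SVP in the gas phase. The level that leaves out the dispersion term has a reaction energy of 20.1 kcal/mol in electronic energy between the separate, relaxed molecules of the two sides at B3LYP/def2-SVP//B3LYP-D3(BJ)/def2-SVP in the gas phase. The next one brings a reaction energy of 19.1 kcal/mol in electronic energy between the separate, relaxed molecules of the two sides at M06-2X/def2-TZVP//B3LYP-D3(BJ)/def2-SVP in the gas phase. The last one brings a reaction energy of 17.8 kcal/mol in electronic energy between the separate, relaxed molecules of the two sides at ωB97M-V/def2-TZVP//B3LYP-D3(BJ)/def2-SVP in the gas phase.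

How far does each level stand from the one that found the geometry? For the dispersion term, at B3LYP-D3(BJ)/def2-SVP, in electronic energy, the D3(BJ) dispersion term lowers the barrier, counted from the separated molecules, by 5.1 kcal/mol. With the next level, in electronic energy in the gas phase, the change from B3LYP-D3(BJ)/def2-SVP to M06-2X/def2-TZVP//B3LYP-D3(BJ)/def2-SVP raises the barrier, counted from the separated molecules, by 11.0 kcal/mol. For the third functional, in electronic energy in the gas phase, the change from B3LYP-D3(BJ)/def2-SVP to ωB97M-V/def2-TZVP//B3LYP-D3(BJ)/def2-SVP raises the barrier, counted from the separated molecules, by 11.8 kcal/mol.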